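Which groups sit on the reacting atoms? The reaction as drawn is `C[C:5](C)=[C:8]=O.CC(C)[C:3](C)=[C:1]=O>>CC(C)[C@:3]1(C)[C:8](=O)[C:5](C)(C)[C:1]1=O`.

The step drawn here, read from left to right, is a [2+2] cycloaddition of two ketenes to a cyclobutane-1,3-dione.

What does each ketene carry? In one ketene, C5 bears two methyl groups and is double-bonded to C8, and C8 ends in a carbonyl oxygen. In the other, C3 bears a methyl group and an isopropyl group and is double-bonded to C1, which ends in a carbonyl oxygen of its own. The branching carbon of the isopropyl group stands next to C3. None of the four reacting carbons bears a hydrogen.

Which bonds are new on the product side? Two bonds form, C5-C1 and C8-C3. Each joins the substituted carbon of one ketene to the carbonyl carbon of the other.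

What becomes of the double bonds between the ketene carbons? C5-C8 drops to a single bond, and C3-C1 drops to a single bond.

What stands on the right? The two molecules have become one, and its ring is made of four carbon atoms. Where do the carbonyl carbons end up? C8 and C1 share no bond, and each is bonded to both C3 and C5.

The class is one in which two molecules become one; a single level serves throughout, B3LYP-D3(BJ)/def2-SVP in the gas phase, for geometries and harmonic frequencies too; both reaction energies are taken between the separate, relaxed molecules of the two sides, the reactant side's energy being taken off the product side's; each species counts as an ideal gas at 1 atm, 298.15 K. This step's reaction energy is -33.7 kcal/mol in electronic energy and -16.7 kcal/mol in free energy: a correction of +17.0 kcal/mol. The entropy term alone comes to +14.5 kcal/mol: the product is one molecule where two moved and turned freely, and that motion is now vibration; zero-point energy and thermal enthalpy make up the other +2.5 kcal/mol of the correction. For the 22,021 computed steps of whatever class in which two molecules become one, the largest with 28 non-hydrogen atoms, the correction has a median of +18.1 kcal/mol, and four in five lie between +16.1 kcal/mol and +19.7 kcal/mol; so a step of no known class is estimated by its electronic reaction energy plus 18.1 kcal/mol, with 2.0 kcal/mol as the margin. That margin comes from the classes counted, most of them cycloadditions, and does not hold for every class: many steps that join two molecules add only about 15 kcal/mol. Narrowed to this class (52 counted steps) the median correction is +16.6 kcal/mol and four in five fall between +15.8 kcal/mol and +17.3 kcal/mol; the step told here stands inside that range. The reaction energy in free energy of a further step of this class is estimated by its electronic reaction energy plus 16.6 kcal/mol, the margin being 0.8 kcal/mol, that range's farthest reach from its median; such a margin covers the correction alone and says nothing of how accurate either reaction energy is. For this step the count of molecules alone leads to -15.6 kcal/mol, the calculation to -16.7 kcal/mol: a gap of 1.1 kcal/mol, inside the count's margin of 2.0 kcal/mol. By the class's median, -33.7 kcal/mol plus 16.6 kcal/mol, the estimate for this step is -17.1 kcal/mol: a gap of 0.4 kcal/mol to the computed -16.7 kcal/mol, inside the class's margin of 0.8 kcal/mol; the nearer estimate is the class's.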